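`C[C@@:2]1(c2ccccc2F)[CH:4]=[CH:9][CH2:6][S:7]1(=O)=O`

How high is the barrier for this step, and how far does the number differ from one level of theory to the next?

Let us start with what the drawing tells us. The reactant has a five-membered ring made of C2, C4, C9, C6 and S7. C2 carries a methyl group and a phenyl ring with fluorine on the carbon next to the point of attachment, and it is bonded to S7. Beside it stands C4, joined by a double bond to C9. C6 is a methylene carbon between C9 and S7, and S7 bears two doubly bonded oxygens.

Here is the reaction as drawn: `C[C@@:2]1(c2ccccc2F)[CH:4]=[CH:9][CH2:6][S:7]1(=O)=O>>C/[C:2](c1ccccc1F)=[CH:4]/[CH:9]=[CH2:6].O=[S:7]=O`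

As drawn, from left to right, this step is a cheletropic loss of sulfur dioxide from a 3-sulfolene to a diene.

Read the two sides against each other. C2-S7 and C6-S7 break, so the sulfur leaves with its two oxygens. In the diene, C2-C4 rises to a double bond, C9-C6 rises to a double bond, and C4-C9 drops to a single bond. The methyl group and the fluorinated ring stay on C2.

The saddle point and the minima on both sides were optimised at B3LYP-D3(BJ)/def2-SVP in gas phase, and every other level in this answer is a single point on those geometries. How high is the barrier at the level of the optimisation? What does each other level give? And what energy separates the two sides?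

Unless something else is named, an energy here is an electronic energy at B3LYP-D3(BJ)/def2-SVP in the gas phase, and a barrier is counted from the reactant at its lowest located minimum. The step carries a 17.4 kcal/mol barrier in electronic energy above the reactant at its lowest located minimum at B3LYP-D3(BJ)/def2-SVP in the gas phase. With a new basis set, the calculation on those same geometries gives a 20.7 kcal/mol barrier in electronic energy above the reactant at its lowest located minimum at B3LYP-D3(BJ)/def2-TZVP//B3LYP-D3(BJ)/def2-SVP in the gas phase. The next level, on that same basis set, gives a 29.2 kcal/mol barrier in electronic energy above the reactant at its lowest located minimum at M06-2X/def2-TZVP//B3LYP-D3(BJ)/def2-SVP in the gas phase. The level after it, again on that basis set, yields a 28.0 kcal/mol barrier in electronic energy above the reactant at its lowest located minimum at PBE0-D3(BJ)/def2-TZVP//B3LYP-D3(BJ)/def2-SVP in the gas phase. The last level uses the basis set of the optimisation and comes out with a 26.2 kcal/mol barrier in electronic energy above the reactant at its lowest located minimum at ωB97X-D/def2-SVP//B3LYP-D3(BJ)/def2-SVP in the gas phase.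

Now the energy between the two sides, in the same order of levels. We begin with a reaction energy in electronic energy between the separate, relaxed molecules of the two sides at B3LYP-D3(BJ)/def2-SVP in the gas phase that comes to 5.7 kcal/mol. Next stands a reaction energy in electronic energy between the separate, relaxed molecules of the two sides at B3LYP-D3(BJ)/def2-TZVP//B3LYP-D3(BJ)/def2-SVP in the gas phase that comes to 6.6 kcal/mol. The third entry is a reaction energy in electronic energy between the separate, relaxed molecules of the two sides at M06-2X/def2-TZVP//B3LYP-D3(BJ)/def2-SVP in the gas phase that comes to 11.8 kcal/mol. The fourth is a reaction energy in electronic energy between the separate, relaxed molecules of the two sides at PBE0-D3(BJ)/def2-TZVP//B3LYP-D3(BJ)/def2-SVP in the gas phase that comes to 17.7 kcal/mol. The series closes with a reaction energy in electronic energy between the separate, relaxed molecules of the two sides at ωB97X-D/def2-SVP//B3LYP-D3(BJ)/def2-SVP in the gas phase that comes to 8.4 kcal/mol.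

That leaves the shifts of the barrier against the level of the optimisation, taken in the same order. Changing the basis set alone, going from B3LYP-D3(BJ)/def2-SVP to B3LYP-D3(BJ)/def2-TZVP//B3LYP-D3(BJ)/def2-SVP, in electronic energy in the gas phase, raises the barrier, counted from the reactant at its lowest located minimum, by 3.2 kcal/mol. For the next level, going from B3LYP-D3(BJ)/def2-SVP to M06-2X/def2-TZVP//B3LYP-D3(BJ)/def2-SVP, in electronic energy in the gas phase, raises the barrier, counted from the reactant at its lowest located minimum, by 11.8 kcal/mol. For the one after it, going from B3LYP-D3(BJ)/def2-SVP to PBE0-D3(BJ)/def2-TZVP//B3LYP-D3(BJ)/def2-SVP, in electronic energy in the gas phase, raises the barrier, counted from the reactant at its lowest located minimum, by 10.6 kcal/mol. And for the last level, going from B3LYP-D3(BJ)/def2-SVP to ωB97X-D/def2-SVP//B3LYP-D3(BJ)/def2-SVP, in electronic energy in the gas phase, raises the barrier, counted from the reactant at its lowest located minimum, by 8.8 kcal/mol.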